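`C[Si](C)(C)C[C:9]1=[CH:1][C@H:8](C)[N:3]=[N:5][CH2:6]1`

Two bonds have to break, C8-N3 and C6-N5, in `C[Si](C)(C)C[C:9]1=[CH:1][C@H:8](C)[N:3]=[N:5][CH2:6]1>>C[Si](C)(C)C[C:9](/[CH:1]=[CH:8]/C)=[CH2:6].[N:5]#[N:3]`.

The step drawn here, read from left to right, is a retro-Diels-Alder loss of dinitrogen from a 3,6-dihydropyridazine to a diene.

The reactant is a six-membered ring of four carbons and two nitrogens, with one nitrogen-nitrogen double bond and one carbon-carbon double bond. In this ring, N3 is bonded to C8 and N5 to C6. C8 is a stereocentre carrying a methyl group and one hydrogen, C6 is a methylene carbon, C1 carries one hydrogen, and C9 carries the trimethylsilylmethyl group. The product side holds two separate molecules. One is dinitrogen, in which N5-N3, a double bond in the ring, is a triple bond. The other is an open-chain diene whose four-carbon backbone runs C6, C9, C1, C8. C8-C1 rises to a double bond, drawn with E geometry, and C8 is a stereocentre no longer, with its methyl group and one hydrogen on an alkene carbon. C9-C6 rises to a double bond, which makes C6 a terminal methylene end. C1-C9 drops to a single bond and links the two new double bonds.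

Reaction energies are differences between the separate, relaxed molecules of the two sides; the comparison is of electronic energies in the gas phase; only the level of the energy changes: the geometries are those of B3LYP-D3(BJ)/def2-SVP. This step's reaction energy reads -36.1 kcal/mol at M06-2X/def2-TZVP and -34.7 kcal/mol at ωB97M-V/def2-TZVP; that is a shift of +1.4 kcal/mol. For this class (345 counted steps), the same change of level shifts the reaction energy by +1.1 kcal/mol in the median, by +0.6 kcal/mol to +1.8 kcal/mol in eight of ten; among those counted, this step lies inside that span. For a further step in this class, its reaction energy at M06-2X/def2-TZVP plus 1.1 kcal/mol stands for the one at ωB97M-V/def2-TZVP, usually to within 0.7 kcal/mol, as far as that span reaches from the median; such a margin covers the move from one level to the other and says nothing of the error left at the second. This step by the rule: -36.1 kcal/mol plus 1.1 kcal/mol comes to -35.0 kcal/mol; at ωB97M-V/def2-TZVP the calculation gives -34.7 kcal/mol, a gap of 0.3 kcal/mol, inside the margin.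

How often such an estimate holds was counted on some computed cases of the class; for further cases it may hold less often.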